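A: Take the drawing: `[Pd+:1](<-[P:5](C1CCCCC1)(C1CCCCC1)C1CCCCC1)(<-[OH:2][B-:6]1(OCCO1)[c:3]1ccc(F)cc1)[c:4]1c2c(/C(C(=O)N2)=C2\C(NC(N2)=S)=O)ccc1>>[Pd:1]([c:4]1cccc2/C(=C3\C(=O)NC(N3)=S)C(Nc12)=O)([c:3]1ccc(cc1)F)(<-[P:5](C1CCCCC1)(C1CCCCC1)C1CCCCC1)<-[OH:2][B:6]1OCCO1`

B: Start at the fluorine on the benzene ring, para to C3, and walk to C3, which is bonded to B6.

A: B6 carries C3, O2 and the two oxygens of a five-membered glycol ring, four substituents in all.

B: O2 is a hydroxyl oxygen, and it gives its electrons to Pd1.

A: What else sits on Pd1?

B: P5 belongs to tricyclohexylphosphine. C4 is also there, an aryl carbon on a benzene ring fused to a five-membered lactam, and that lactam carries a double bond to a second five-membered ring with two nitrogens, a carbonyl and a thiocarbonyl.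

A: C3 already touches Pd1 at the start, though the drawing shows no bond between the two.

B: What happens here is a transmetalation from a bound boronate.

A: C3 leaves B6 for Pd1.

B: Both energies and geometries stem from a neural network potential named OrbMol v2.

A: The forecaster saw only the drawing and judged the ring of Pd1, O2, B6 and C3 already assembled, with little reorganisation needed. It took the boronate for electron-rich and reasoned that the glycol ester let boron leave as a neutral three-coordinate fragment. It placed the main cost in turning the loose, arene-like contact of C3 into a true sigma bond while the ring tilted. It added some strain for putting two aryl groups cis beside the bulky phosphine, and it settled on a modest barrier. It pictured the forming bond as well advanced at the saddle point and the breaking bond as clearly stretched. It reasoned that cancelling the charges on palladium and boron favoured the end, though O2 became a weaker donor facing a strong aryl donor, and it called the step clearly exothermic.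

B: The potential aims to copy ωB97M-V with def2-TZVPD.

A: Where do the atoms stand at the top of the step?

B: At the saddle point C3 stands opposite P5, and O2 opposite C4. At the transition state the angle P5-Pd1-C3 is 175°, in the second minimum 178°.

A: And the forming bond?

B: Pd1-C3 is 2.33 Å in the first minimum, 2.14 Å at the transition state and 2.04 Å in the second minimum. On the forming bond at the transition state the forecaster offered 2.20 Å, which is 0.06 Å too long.

A: And the breaking bond?

B: In the first minimum C3-B6 is 1.64 Å, at the saddle point 2.01 Å. For the breaking bond at the saddle point the guess came to 1.90 Å, 0.11 Å too short.

A: What happens around boron?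

B: In the first minimum the total of the angles between the oxygens at B6 is 325°, at the saddle point 342°, in the second minimum 360°. B6-O2 goes from 1.56 Å in the first minimum to 1.46 Å in the transition structure and to 1.39 Å in the second minimum.

A: And the aryl carbon on the metal?

B: Pd1-C4 is 1.98 Å at the transition state, against 1.98 Å in the first minimum and 1.97 Å in the second minimum. The angle C4-Pd1-C3 passes from 106° through 91° in the transition state to 85°.

A: What does the step cost?

B: Energies are gas-phase electronic energy, counted from the first minimum, unless said otherwise.

A: The step costs a 12.0 kcal/mol barrier in electronic energy.

B: A single initial conformer underlies the barrier.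

A: On the barrier in electronic energy the forecaster offered 9.0 kcal/mol, which is 3.0 kcal/mol too low. Thermal corrections give a barrier of 11.8 kcal/mol in free energy at 298 K, Grimme's treatment of low modes.

B: And the balance between the two ends?

A: The step ends 1.3 kcal/mol below its start in electronic energy. The guess for the end minus the start in electronic energy, -12.0 kcal/mol, came out 10.7 kcal/mol too low.

B: In free energy at 298 K, end minus start is -1.6 kcal/mol. The second minimum faces a barrier of 13.3 kcal/mol in electronic energy for the way back.

A: Only this step of the coupling was computed, starting from the bound boronate.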